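`C[C:4](=[O:6])[N:8](c1ccccc1)[SiH3:7]>>C/[C:4]([O:6][SiH3:7])=[N:8]\c1ccccc1`

`C[C:4](=[O:6])[N:8](c1ccc(C(F)(F)F)cc1)[SiH3:7]>>C/[C:4]([O:6][SiH3:7])=[N:8]\c1ccc(C(F)(F)F)cc1`

The pair shown is made of two reactions of a single class: each time, from left to right as drawn, a 1,3-shift of a silyl group from nitrogen to oxygen.

Both the hydrogen member and the trifluoromethyl member rest on one unit: C4 carries a methyl group and O6, and a benzene ring stands on N8. On the left-hand side of each reaction stands a single molecule in which N8 is bonded to three neighbours: C4, a ring carbon and the silicon atom Si7, while O6 is bonded to C4 alone. On the right-hand side stands a single molecule with the same atoms, in which Si7 sits on O6, so that O6 has two neighbours and N8 has two. The right-hand side has one bond that the left-hand side lacks, Si7-O6, and one bond of the left-hand side is gone, Si7-N8. As drawn, N8-C4 rises to a double bond, and C4-O6 drops to a single bond. These changes are the same for both members.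

The one group that is changed stands on the benzene ring, at the carbon para to the ring carbon bonded to N8. The hydrogen member has a hydrogen atom there, the trifluoromethyl member a trifluoromethyl group. That ring carbon is four bonds from N8, so the group stands on none of the atoms whose bonds change and next to none of them, and it has this place on the left-hand side and on the right-hand side alike.

Only the medium changes; the reaction energies stay electronic and at B3LYP-D3(BJ)/def2-SVP; lower means more negative or less positive, and a lower member is named only where the two differ by more than 1.0 kcal/mol; both reaction energies are defined alike: the difference between the reactant and the product, each at its lowest located minimum, with the left-hand side subtracted; structures are not part of the comparison: reactants and products are the gas-phase ones in both media.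

For the reaction energy in the gas phase the calculation returns 3.0 kcal/mol for the hydrogen member and 1.7 kcal/mol for the trifluoromethyl member, so that the trifluoromethyl member lies 1.3 kcal/mol lower.

Taken in a conductor-like polarizable continuum model of acetonitrile, the reaction energy is 5.0 kcal/mol in the hydrogen member's case and 3.8 kcal/mol in the trifluoromethyl member's: a difference of 1.2 kcal/mol, and the trifluoromethyl member lies lower.

Run the trifluoromethyl member's reaction forwards and the hydrogen member's backwards, on paper: the energy of that exchange is the trifluoromethyl member's reaction energy less the hydrogen member's.

Between the gas phase and the conductor-like model of acetonitrile the shifts in reaction energy are +2.0 kcal/mol for the hydrogen member, +2.1 kcal/mol for the trifluoromethyl member; the difference was -1.3 kcal/mol and becomes -1.2 kcal/mol: a change of 0.1 kcal/mol.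

From 160 reactions of this class 216 pairs were formed and counted: a reaction energy shifts by 2.0 kcal/mol in the median, a difference by 0.4 kcal/mol (sizes only); eight in ten differences change by 0.6 kcal/mol at most; a lower member can be named in the gas phase in 95 pairs: in the conductor-like model of acetonitrile the same member is lower in 68, the other in none, and the call is too close in 27; this pair was itself counted for the class.

For one more pair from the class, estimate the difference in the conductor-like model of acetonitrile by the one in the gas phase; eight times out of ten the two lie within 0.6 kcal/mol; in 68 of the 95 ranked pairs the lower member stays the same; a difference changes by 0.4 kcal/mol in the median, a reaction energy on its own shifts by 2.0 kcal/mol: at least twice as much; whether the continuum model is right in itself, these counts do not say.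

This pair: a change of 0.1 kcal/mol in the difference, within the 0.6 kcal/mol that covers eight pairs in ten; and the trifluoromethyl member keeps the lower reaction energy from the gas phase to the conductor-like model of acetonitrile.

How often such an estimate holds was counted on some computed cases of the class; for further cases it may hold less often.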